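Which bonds have to be made and broken in `C[C+]([CH:6]=[CH2:9])/[CH:7]=[CH:5]/Cl>>CC1=[CH:7][C@@H:5](Cl)[CH2:9][CH+:6]1`? C9-C5 forms. C9-C6 drops to a single bond, C7-C5 drops to a single bond, and the bond between the methyl-bearing carbon and C7 rises to a double bond. Nothing is drawn as breaking outright. The formal positive charge stands on the methyl-bearing carbon in the reactant and on C6 in the product. The product as drawn holds a five-membered ring, and C5 carries the chlorine on both sides of the arrow.

As drawn, from left to right, this step is a 4 pi electrocyclic ring closure of a pentadienyl cation.

What has to be known about this closure? How high is its barrier, and does "the barrier" stand for one number or for several? Which kind of energy is being quoted, and from which point is the count made?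

A convention has to be fixed before any figure can mean anything: unless something else is named, an energy here is an electronic energy at ωB97M-V/def2-TZVP on geometries from B3LYP-D3(BJ)/def2-SVP in the gas phase, and a barrier is counted from the reactant at its lowest located minimum. On those terms, the closure faces a barrier in electronic energy above the reactant at its lowest located minimum at ωB97M-V/def2-TZVP//B3LYP-D3(BJ)/def2-SVP in the gas phase that comes to 10.8 kcal/mol. That figure covers the electronic energy alone. What happens once the zero-point vibrations are counted? Counting them brings a barrier in electronic energy with zero-point energy above the reactant at its lowest located minimum at ωB97M-V/def2-TZVP//B3LYP-D3(BJ)/def2-SVP in the gas phase that comes to 10.1 kcal/mol. Going from electronic energy to electronic energy with zero-point energy at B3LYP-D3(BJ)/def2-SVP in the gas phase moves the barrier, counted from the reactant at its lowest located minimum, by 0.7 kcal/mol, which counts as about the same.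

Heat comes next. The enthalpy of activation is the difference in enthalpy between the saddle point and the reactant, the heat taken up in reaching the saddle point at constant pressure. What does that quantity come to here? The closure has a barrier in enthalpy above the reactant at its lowest located minimum at ωB97M-V/def2-TZVP//B3LYP-D3(BJ)/def2-SVP in the gas phase that comes to 9.4 kcal/mol. Going from electronic energy to enthalpy at B3LYP-D3(BJ)/def2-SVP in the gas phase lowers the barrier, counted from the reactant at its lowest located minimum, by 1.4 kcal/mol.

Which number belongs to the free energy? The saddle point stands at a barrier in free energy (harmonic, 1 atm) above the reactant at its lowest located minimum at ωB97M-V/def2-TZVP//B3LYP-D3(BJ)/def2-SVP in the gas phase that comes to 10.8 kcal/mol. Going from electronic energy to free energy (harmonic, 1 atm) at B3LYP-D3(BJ)/def2-SVP in the gas phase moves the barrier, counted from the reactant at its lowest located minimum, by 0.0 kcal/mol, which counts as about the same.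

Two choices remain inside the free energy, and each has to be checked separately. What does the treatment of the low modes do? The calculation returns a barrier in free energy (low modes after Grimme, 1 atm) above the reactant at its lowest located minimum at ωB97M-V/def2-TZVP//B3LYP-D3(BJ)/def2-SVP in the gas phase that comes to 10.8 kcal/mol. And the standard state? There the closure has a barrier in free energy (harmonic, 1 M) above the reactant at its lowest located minimum at ωB97M-V/def2-TZVP//B3LYP-D3(BJ)/def2-SVP in the gas phase that comes to 10.8 kcal/mol, beside a barrier in free energy (low modes after Grimme, 1 M) above the reactant at its lowest located minimum at ωB97M-V/def2-TZVP//B3LYP-D3(BJ)/def2-SVP in the gas phase that comes to 10.8 kcal/mol.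

One question stays open: from where is all this counted? Each barrier so far uses the zero named at the outset. The path itself has a minimum at its reactant end, a starting point of its own. Counted from there, the closure has a barrier in electronic energy above the minimum at the reactant end of the path at ωB97M-V/def2-TZVP//B3LYP-D3(BJ)/def2-SVP in the gas phase that comes to 9.5 kcal/mol.

Where does the step lead? The step has a reaction energy of -5.7 kcal/mol in electronic energy between the minima at the two ends of the path at B3LYP-D3(BJ)/def2-SVP in the gas phase. The step has a reaction energy of -10.3 kcal/mol in electronic energy between the minima at the two ends of the path at ωB97M-V/def2-TZVP//B3LYP-D3(BJ)/def2-SVP in the gas phase.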